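The forecaster had the structures, the bonds that change, the level and the medium, and it had no number from the calculation. The reaction as drawn is `C[C@@H]([CH:7][NH:5]C(=O)c1c(=O)c2ccc(cc2n(CC)c1)C(F)(F)F)CC.C([CH:8]=[CH2:1])(OC)=O>>CCn1cc(C([NH:5][C@H:7]([C@H](C)CC)[CH2:1][CH:8]C(OC)=O)=O)c(=O)c2c1cc(cc2)C(F)(F)F`.

In kind, the step is an attack of a carbon radical on an alkene bearing an acceptor group.

As drawn, C7 carries N5 and a sec-butyl group, and N5 belongs to an amide. In the methyl acrylate, C1 is the terminal methylene carbon and C8 bears the ester group. The new bond is C7-C1, and C1-C8 becomes single.

The forecaster reasoned that the lone pair on N5 should feed the radical at C7 and make it nucleophilic. It expected a good match with the electron-poor alkene, and it thought that charge flowing toward the acrylate would lower the barrier. The forecaster argued that the amide carbonyl and the electron-poor ring should weaken that donation somewhat. It reasoned that the radical would give up more stabilisation on addition than a simple secondary alkyl radical, so that the barrier should rise a little. The branched group next to C7 was thought to add a modest penalty at the forming bond. The forecaster also judged that the large amide should bind the methyl acrylate through dispersion and weak contacts, and that some of this binding would be lost at the transition state. The forecaster concluded that this loss should raise the barrier. It expected a clearly exothermic step with an early transition state, so that the forming C7-C1 bond should be long there.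

Now to the calculation. Energies are gas-phase electronic energy, measured from the complex of the two partners. Both energies and geometries were obtained with the neural network potential OrbMol v2.

How high is the step? The computation returns a barrier of 5.6 kcal/mol. The blind forecast of 9.0 kcal/mol for the barrier lies 3.4 kcal/mol over the calculated value. A single arrangement and conformer of the partners was followed, and a lower one may exist.

The step as a whole comes with a reaction energy of -16.3 kcal/mol, from start to end of the path.

Now the bonds. The alkene bond shows C1-C8 at 1.33 Å at the path's start, a C1-C8 distance of 1.36 Å in the transition structure and a C1-C8 distance of 1.48 Å at the path's product end. The bond from the radical carbon to nitrogen shows a C7-N5 separation of 1.36 Å at the path's start, a C7-N5 distance of 1.37 Å at the transition state and a C7-N5 distance of 1.45 Å at the path's end.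

The new bond comes out with C7-C1 measuring 1.56 Å at the product end. The optimised structure of the saddle point has C7-C1 at 2.24 Å at the saddle point. The guess of 2.30 Å for C7-C1 is 0.06 Å longer than the calculated value. The potential mimics ωB97M-V/def2-TZVPD. Not drawn is a hydrogen bond at all three points, from a hydrogen on nitrogen of the substrate to a carbonyl oxygen of the substrate.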